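A: On seeing the structures, the forecaster thought of a shift of the cyano group across three carbons. The reactant is `N#[C:9][C:6](=[O:5])[C:2](N)=[C:4](N)N` and the product is `N#[C:9][C:4](N)(N)[C:2](N)=[C:6]=[O:5]`. C6-C9 breaks and C4-C9 forms, and the reacting atoms C9, C6, C2 and C4 make a ring of four at the transition state.

B: What did it make of the substituents?

A: C4 carries two amino groups. The forecaster reasoned that positive charge building up on C4 would be spread over those groups. It thought that the cyano group could carry negative charge by itself during the migration. The forecaster pictured the transition state as a tight ion pair, and it reasoned that this would take the barrier below that of a plain thermal carbon shift.

B: And against that?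

A: The forecaster expected the ketene product to lie above the conjugated reactant, and it reasoned that this would push the barrier back up.

B: What of the geometry?

A: The forecaster argued that the ionic character would leave both partial bonds long. It expected the new bond to be somewhat advanced, so that C4-C9 should be only slightly longer than C6-C9. With the cyano carbon roughly midway between its two partners, the transition state was expected to be central.

B: Then the geometry comes next. Where does the new bond stand at the saddle point?

A: The calculation gives C4-C9 at 2.06 Å at the transition state. On that distance, the forecast of 2.15 Å for C4-C9 is 0.09 Å longer than the calculated value and counts as a hit.

B: And the old bond to the acyl carbon?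

A: The optimized structures give C6-C9 at 1.49 Å at the reactant end of the path. At the saddle point the calculation gives C6-C9 at 2.31 Å at the transition state. On that length, the forecast of 2.05 Å for C6-C9 is 0.26 Å shorter than the calculated value.

B: Distances are one gauge. How far have the bonds changed in bond order?

A: A convention is needed here: bond orders are Wiberg bond orders in the IAO basis and charges are IAO charges, at B3LYP-D3(BJ)/def2-SVP. By that gauge, C6-C9 has made 83% of its change in bond order at the transition state, and C4-C9 has made 41% of its change in bond order.

B: What do the charges on the migrating carbon say?

A: The calculation gives C9 with a charge of 0.09 e at the reactant end of the path and C9 with a charge of -0.22 e at the transition state.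

B: Does the rest of the skeleton move with it?

A: The calculation finds a C6-C2 bond order of 1.54 and a C2-C4 bond order of 0.96. As an average, the two forming and breaking bonds have made 62% of their change in bond order on average.

B: Where on the path does that put the saddle point?

A: On the position, the blind forecast that the transition state would be central does not hold: the transition state is late.

B: Now the energies. How are they counted?

A: The convention is this: barriers are counted from the minimum at the reactant end of the path; unless something else is named they are given in electronic energy, in the gas phase, at M06-2X/def2-TZVP//B3LYP-D3(BJ)/def2-SVP. For the two ends, the calculation gives a reaction energy in electronic energy between the minima at the two ends of the path at M06-2X/def2-TZVP//B3LYP-D3(BJ)/def2-SVP in the gas phase that comes to 33.6 kcal/mol.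

B: And how high is the climb to the four-membered ring?

A: The calculation gives a barrier in electronic energy above the minimum at the reactant end of the path at M06-2X/def2-TZVP//B3LYP-D3(BJ)/def2-SVP in the gas phase that comes to 56.0 kcal/mol. On the barrier, the blind forecast of 32.0 kcal/mol for the barrier in electronic energy above the minimum at the reactant end of the path at M06-2X/def2-TZVP//B3LYP-D3(BJ)/def2-SVP in the gas phase lies 24.0 kcal/mol under the calculated value.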